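`[CH3:4][OH:3].C[C:1](C)=[N:7]c1cccc(Cl)c1`

The bonds to be made are H4-C1 and H3-N7, and the bonds to be broken are H4-C4 and O3-H3, in the reaction `[CH3:4][OH:3].C[C:1](C)=[N:7]c1cccc(Cl)c1>>[CH2:4]=[O:3].C[CH:1](C)[NH:7]c1cccc(Cl)c1`. The step drawn here, read from left to right, is an uncatalysed transfer of two hydrogens from an alcohol to an imine. The alcohol is methanol, `[CH3:4][OH:3]`. Its carbon, C4, carries three hydrogens, and one of them, H4, is a reacting atom; the other two stay on C4 in the drawn product. Its oxygen, O3, is bonded to C4 and to H3. The imine is `C[C:1](C)=[N:7]c1cccc(Cl)c1`, and its double bond joins C1 to N7. C1 bears two methyl groups and no hydrogen. N7 bears no hydrogen either, and its remaining bond goes to a benzene ring. That six-membered ring carries one chlorine, meta to N7, and no bond of the ring or of the chlorine is among those that change. Neither molecule carries a formal charge. Six named atoms take part: C1 and N7 of the imine, and C4, O3, H3 and H4 of the alcohol. The two hydrogens of the alcohol end on the two atoms of the imine double bond: H4, taken from carbon, on C1, and H3, taken from oxygen, on N7. C4-O3 rises to a double bond, and the alcohol becomes formaldehyde, `[CH2:4]=[O:3]`. C1-N7 drops to a single bond, and the imine becomes the secondary amine `C[CH:1](C)[NH:7]c1cccc(Cl)c1`, in which C1 bears the former H4 along with its two methyl groups and N7 bears the former H3 along with the ring. Counted from the separated molecules; in this class two molecules meet at the saddle point; all at B3LYP-D3(BJ)/def2-SVP, geometries and harmonic frequencies too, as ideal gases at 298.15 K and 1 atm each. The Gibbs free energy of activation is the electronic barrier plus the changes in zero-point energy and thermal enthalpy, plus the entropy term, which is minus the temperature times the change in entropy. 19.2 kcal/mol in electronic energy, 31.5 kcal/mol in free energy: a correction of +12.3 kcal/mol. The entropy term alone comes to +14.4 kcal/mol: at the saddle point two molecules move as one unit, and free motion has turned into vibration. Four in five of 76 counted reactions of the class show a correction from +10.0 kcal/mol to +12.3 kcal/mol, median +10.6 kcal/mol; here it lies at the upper end of that range. A margin of 1.7 kcal/mol around the electronic barrier plus 10.6 kcal/mol took in at least four in five of these reactions: keep it for a further reaction. 19.2 kcal/mol plus 10.6 kcal/mol makes 29.8 kcal/mol; computed: 31.5 kcal/mol; the gap, 1.7 kcal/mol, lies inside the margin. On the same geometries the more reliable ωB97M-V/def2-TZVP gives this step an electronic barrier of 30.8 kcal/mol.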